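Two reactions to keep straight: `N#CC[N:5]=[N+:3]=[N-:8].CO/[CH:9]=[CH:2]\C>>CO[C@H:9]1[N:5](CC#N)[N:3]=[N:8][C@H:2]1C` and `N#CC[N:5]=[N+:3]=[N-:8].C/[CH:2]=[CH:9]\C#N>>C[C@H:2]1[N:8]=[N:3][N:5](CC#N)[C@H:9]1C#N`.

The two reactions shown share their class: either one, taken from left to right as drawn, is a 1,3-dipolar cycloaddition of an azide to an alkene.

Same in both: the azide on the left-hand side, with its cyanomethyl group on N5, and the methyl group on C2 of the alkene. The methoxy member starts from that azide plus an alkene with C2 double-bonded to C9 and a methoxy group on C9. The cyano member starts from the same azide plus an alkene that carries a cyano group on C9 in that place. Each right-hand side is a single molecule, a ring of five atoms running N5, N3, N8, C2, C9. For both members, the new bonds are these: N5-C9 forms and N8-C2 forms. No atom leaves and no bond is lost outright. C9-C2 drops to a single bond, and N5-N3 drops to a single bond. The one group changed from member to member is the substituent on C9: methoxy, joined through its oxygen, or cyano, joined through its carbon. On the left-hand side it sits on an alkene carbon, directly on an atom whose bonds change. On the right-hand side it sits on that same atom, now a ring carbon bonded to N5 and C2.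

What is compared throughout is the electronic reaction energy in the gas phase; lower means more negative or less positive, and a lower member is named only where the two differ by more than 1.0 kcal/mol; the four numbers rest on the structures optimised at B3LYP-D3(BJ)/def2-SVP; both reaction energies are defined alike: the difference between the separate, relaxed molecules of the two sides, with the left-hand side subtracted.

At M06-2X/def2-TZVP the methoxy member shows a reaction energy of -33.7 kcal/mol, the cyano member one of -24.2 kcal/mol; the difference comes to 9.5 kcal/mol, and the lower value belongs to the methoxy member.

Taken at ωB97M-V/def2-TZVP, the reaction energy is -37.2 kcal/mol in the methoxy member's case and -27.5 kcal/mol in the cyano member's; the methoxy member's reaction energy is the lower of the two, by 9.7 kcal/mol.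

On paper, the cyano member's reaction forwards and the methoxy member's backwards add up to an exchange, whose energy is the cyano member's reaction energy less the methoxy member's.

Putting ωB97M-V/def2-TZVP in place of M06-2X/def2-TZVP shifts the methoxy member's reaction energy by -3.5 kcal/mol and the cyano member's by -3.3 kcal/mol; the difference between the two changes by 0.2 kcal/mol, from +9.5 kcal/mol to +9.7 kcal/mol.

In this class, where 490 pairs of 505 reactions are counted, the median sizes are 3.4 kcal/mol for the shift of a reaction energy and 0.2 kcal/mol for the change of a difference; in eight pairs out of ten the change stays at 0.4 kcal/mol or less; a lower member can be named at M06-2X/def2-TZVP in 333 pairs: at ωB97M-V/def2-TZVP the same member is lower in 317, the other in none, and the call is too close in 16; that count includes this pair.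

Looking ahead to the next pair of this class, take the difference at ωB97M-V/def2-TZVP to be its value at M06-2X/def2-TZVP: within 0.4 kcal/mol of that value eight times out of ten; of the 333 ranked pairs the ranking survives in 317; one reaction energy alone shifts by 3.4 kcal/mol in the median, at least double the 0.2 kcal/mol of a difference; agreement between the two settings is counted; the accuracy of either level is a separate matter.

The rule, applied to this pair, misses by 0.2 kcal/mol, within the 0.4 kcal/mol allowed; the ranking is the same both times: the methoxy member lies lower at M06-2X/def2-TZVP and at ωB97M-V/def2-TZVP.

How often such an estimate holds was counted on some computed cases of the class; for further cases it may hold less often.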